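Which bonds are made and which are broken in `O=[C:4]1[CH:1]=[C:2](C(F)(F)F)[C@@H:6]1c1ccncc1>>O=[C:4]=[CH:1]/[C:2](C(F)(F)F)=[CH:6]/c1ccncc1`? C4-C6 breaks. No two atoms that stand apart in the reactant end up bonded to each other in the product. The other changes are changes of order: C4-C1 rises to a double bond, C2-C6 rises to a double bond, and C1-C2 drops to a single bond.

What does the reactant look like? The reactant, `O=[C:4]1[CH:1]=[C:2](C(F)(F)F)[C@@H:6]1c1ccncc1`, is a cyclobutenone, a four-membered carbon ring that holds a ketone and one carbon-carbon double bond. C4 is the carbonyl carbon, bonded to the oxygen, to C1 and to C6. C1 carries one hydrogen and is double-bonded to C2. C2 bears the trifluoromethyl group and is singly bonded to C6. C6 carries one hydrogen and a pyridine ring, attached through the ring carbon opposite the nitrogen, and it is the one stereocentre drawn.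

What does the product look like? The product, `O=[C:4]=[CH:1]/[C:2](=[CH:6]/c1ccncc1)C(F)(F)F`, is an open chain with no four-membered ring left in it. The chain runs C4, C1, C2, C6, with a double bond at each end of it and a single bond in the middle. The oxygen, C4 and C1 make up a ketene, and C4 carries two double bonds. C6 is a stereocentre no longer, and the double bond at it is drawn with a fixed geometry.

What stays as it was? The carbon-oxygen double bond at C4 is drawn on both sides. The trifluoromethyl group remains on C2, the pyridine ring remains on C6, and C1 and C6 each keep their hydrogen. Nothing enters and nothing leaves: one molecule opens to an isomer of itself.

How high is the pass between these two structures?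

Energies are electronic, at B3LYP-D3(BJ)/def2-SVP; the barrier is counted from the minimum at the reactant end of the path; each number in a solvent rests on single points at the gas-phase geometries and is set against the gas phase; 0.5 kcal/mol or less counts as about the same. The calculation assigns the ring opening a barrier of 19.7 kcal/mol in the gas phase.

In acetonitrile the conductor-like model raises the barrier by 1.1 kcal/mol and SMD raises it by 1.6 kcal/mol. In toluene the conductor-like model raises the barrier by 0.6 kcal/mol and SMD raises it by 1.0 kcal/mol. Acetonitrile and toluene leave the barrier about where the other does, 0.5 kcal/mol apart, both in the conductor-like model.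

Charges are IAO charges. The labelled atoms are C4, C1, C2 and C6, the carbons of the ring of the reactant as drawn, and the bonds that change at them are C4-C6, C4-C1, C2-C6 and C1-C2. Signs aside, the labelled atoms bear 0.14 e more charge at the transition state than at the reactant end of the path. In every 100 steps computed alike whose labelled atoms bear over 0.10 e more charge, signs aside, at the transition state, acetonitrile in the conductor-like model lowers the barrier in 64, raises it in 15 and leaves it about the same in 21: this step belongs to the 15 with the higher barrier; in SMD acetonitrile raises this step's barrier.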